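`C[C:5](C)=[CH:2]Br.C[C:9](=[O:6])[O:8][OH:1]>>C[C:5]1(C)[C@@H:2](Br)[O:1]1.C[C:9]([OH:6])=[O:8]`

`C[C:5](C)=[CH:2]C(F)(F)F.C[C:9](=[O:6])[O:8][OH:1]>>C[C:5]1(C)[C@H:2](C(F)(F)F)[O:1]1.C[C:9]([OH:6])=[O:8]`

One class holds both reactions shown: taken from left to right as drawn, either one is an epoxidation of an alkene by a peracid (the Prilezhaev reaction).

The same peracid stands on the left-hand side of the bromo member and of the trifluoromethyl member, and the same acetic acid stands on the right-hand side. Beside the peracid, each member has an alkene on the left, with a double bond between C5 and C2. Beside the acid, each has an epoxide on the right, a three-membered ring of two carbons and one oxygen. The atom I track is O1, the end oxygen of the peracid: it carries H1 on the left and stands in the ring on the right. The right-hand side has three bonds that the left-hand side lacks: C5-O1, C2-O1 and H1-O6. Two bonds are gone: O1-H1 and O1-O8. C5-C2 drops to a single bond. In the acid, O8-C9 rises to a double bond and C9-O6 drops to a single bond. One group separates the two members. The bromo member has a bromine atom on C2, and the trifluoromethyl member has a trifluoromethyl group joined to C2 through its carbon. On both sides of each reaction the group sits directly on C2, an atom whose bonds change: on an alkene carbon on the left, on a ring carbon on the right.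

Lower means further towards the negative; at 1.0 kcal/mol or less apart, two reaction energies are too close to call; both reaction energies are defined alike: the difference between the separate, relaxed molecules of the two sides, with the left-hand side subtracted; the four numbers rest on the structures optimised in the gas phase; neither the kind of energy nor the level changes: each number is an electronic reaction energy at B3LYP-D3(BJ)/def2-SVP.

In the gas phase, -50.3 kcal/mol is computed as the reaction energy of the bromo member, -48.7 kcal/mol as that of the trifluoromethyl member; the bromo member's reaction energy is the lower of the two, by 1.6 kcal/mol.

For the reaction energy in a conductor-like polarizable continuum model of acetonitrile the calculation returns -52.6 kcal/mol for the bromo member and -50.4 kcal/mol for the trifluoromethyl member, so that the bromo member lies 2.2 kcal/mol lower.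

On paper, the trifluoromethyl member's reaction forwards and the bromo member's backwards add up to an exchange, whose energy is the trifluoromethyl member's reaction energy less the bromo member's.

From the gas phase to the conductor-like model of acetonitrile, -2.3 kcal/mol is the shift of the bromo member's reaction energy and -1.7 kcal/mol that of the trifluoromethyl member's; that takes the difference from +1.6 kcal/mol to +2.2 kcal/mol: a change of 0.6 kcal/mol.

For this class the count runs over 570 pairs, which draw on 412 reactions: the median shift of a reaction energy is 2.7 kcal/mol in size, the median change of a difference 0.3 kcal/mol; eight in ten differences change by 0.8 kcal/mol or less; for the 314 pairs that can be ranked in the gas phase, the ranking in the conductor-like model of acetonitrile is the same in 288, reversed in none and too close to call in 26; this pair was itself counted.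

If the pair is a new one of this class, no correction is applied: the difference in the gas phase is taken over in the conductor-like model of acetonitrile, and eight times out of ten that misses by 0.8 kcal/mol or less; of the 314 ranked pairs the ranking survives in 288; one reaction energy alone shifts by 2.7 kcal/mol in the median, at least double the 0.3 kcal/mol of a difference; the counts compare one setting with the other and give no verdict on the continuum model.

Held against that rule, this pair's difference changes by 0.6 kcal/mol, within the rule's 0.8 kcal/mol; in the gas phase as in the conductor-like model of acetonitrile, the lower reaction energy belongs to the bromo member.

How often such an estimate holds was counted on some computed cases of the class; for further cases it may hold less often.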